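`C[C@:8]1(c2cccc(C#N)c2)[CH:5]=[CH:9][O:3]1>>C/[C:8](c1cccc(C#N)c1)=[CH:5]/[CH:9]=[O:3]`

`C[C@@:8]1(C(F)F)[CH:5]=[CH:9][O:3]1>>C/[C:8](C(F)F)=[CH:5]/[CH:9]=[O:3]`

As drawn, from left to right, either reaction is a four-electron ring opening of a 2H-oxete.

In both the 3-cyanophenyl member and the difluoromethyl member the starting molecule has the same core: a four-membered ring of one oxygen and three carbons, with one carbon-carbon double bond in it. Going round the ring, O3 is joined to C8 and to C9, C9 is double-bonded to C5, and C5 is joined back to C8. C8 is the saturated ring carbon, and it carries a methyl group in both members. The one bond that breaks is O3-C8, and no new bond forms between atoms that were apart. In the same step O3-C9 rises to a double bond, C5-C8 rises to a double bond, and C9-C5 drops to a single bond. The one group that is changed stands directly on C8, an atom that gives up a bond: the 3-cyanophenyl member has a benzene ring there, with its cyano group meta to C8, and the difluoromethyl member has a carbon bearing two fluorines and a hydrogen. Each product is an open chain, an aldehyde with O3 as its carbonyl oxygen on C9, and C8 at the other end holds the methyl group and the changed group.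

The numbers compared are electronic energies in the gas phase; either member's barrier starts from the reactant at its lowest located minimum; a gap is called only where it is larger than 1.0 kcal/mol; one set of geometries, from B3LYP-D3(BJ)/def2-SVP, serves both levels. The barriers at B3LYP/def2-SVP are 23.1 kcal/mol for the 3-cyanophenyl member and 25.1 kcal/mol for the difluoromethyl member, a gap of 2.0 kcal/mol with the 3-cyanophenyl member as the lower. At B3LYP-D3(BJ)/def2-SVP one finds a barrier of 22.3 kcal/mol for the 3-cyanophenyl member and of 24.8 kcal/mol for the difluoromethyl member; the gap is 2.5 kcal/mol, and the lower barrier is the 3-cyanophenyl member's. From B3LYP/def2-SVP to B3LYP-D3(BJ)/def2-SVP the 3-cyanophenyl member's barrier moves by -0.8 kcal/mol and the difluoromethyl member's by -0.3 kcal/mol; the gap, the difluoromethyl member's barrier less the 3-cyanophenyl member's, goes from +2.0 kcal/mol to +2.5 kcal/mol: a move of 0.5 kcal/mol. Among 368 counted pairs that 264 reactions of the class form, a barrier's move has a median size of 0.5 kcal/mol, a gap's move one of 0.2 kcal/mol, and eight of ten gaps move by no more than 0.4 kcal/mol; among the 294 pairs with a called gap at B3LYP/def2-SVP the order is the same at B3LYP-D3(BJ)/def2-SVP for 290, the other way round for none and too close to call for 4; this pair is among those counted. As for a further pair of this class, the gap at B3LYP-D3(BJ)/def2-SVP is estimated as the gap at B3LYP/def2-SVP, plus or minus 0.4 kcal/mol in eight cases of ten; a barrier by itself moves by 0.5 kcal/mol in the median, at least twice as far as a gap (0.2 kcal/mol); these numbers leave aside how near either level comes to the truth. Worked on this pair: a move of 0.5 kcal/mol, beyond the allowance of 0.4 kcal/mol; the 3-cyanophenyl member has the lower barrier at B3LYP/def2-SVP and at B3LYP-D3(BJ)/def2-SVP alike: the order holds.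

How often such an estimate holds was counted on some computed cases of the class; for further cases it may hold less often.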